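Bonds to make and break, labels as in `Cl[C:1]1=[CH:8]C[CH:6]=[CH:2]1.CC1(C)CC(C)(C)[C:3]1=[S:7]>>CC1(C)CC(C)(C)[C:3]12[C@@H:6]1C[C@@H:8]([C:1](Cl)=[CH:2]1)[S:7]2`: C6-C3 and C8-S7 are the two that form, and no atom pair comes apart. The step drawn here, read from left to right, is a hetero-Diels-Alder reaction of a diene with a thiocarbonyl compound. The diene is `Cl[C:1]1=[CH:8]C[CH:6]=[CH:2]1`, a five-membered carbon ring. Its double bonds are C1-C8 and C6-C2, the single bond C2-C1 joins them, and an unlabelled methylene carbon closes the ring between C6 and C8. Chlorine stands on C1, an inner carbon of the diene, and C2 bears a hydrogen. The diene ends, C6 and C8, bear one hydrogen each. The thiocarbonyl compound is `CC1(C)CC(C)(C)[C:3]1=[S:7]`, a four-membered carbon ring with C3 as a ring member and S7 double-bonded to it. Both ring neighbours of C3 are quaternary carbons bearing two methyl groups each, and a methylene carbon joins those two. C1-C8 and C6-C2 each drop to a single bond, C2-C1 rises to a double bond, and C3-S7 drops to a single bond. The product `CC1(C)CC(C)(C)[C:3]12[S:7][C@H:8]1C[C@@H:6]2[CH:2]=[C:1]1Cl` has a new six-membered ring of C3, C6, C2, C1, C8 and S7, with the methylene carbon bridging C6 and C8. C3 is now a spiro centre bearing S7, C6 and its two ring neighbours, and the new double bond carries the chlorine at C1. Both barriers are electronic energies in the gas phase, counted from the separated molecules, on geometries from B3LYP-D3(BJ)/def2-SVP. Between B3LYP-D3(BJ)/def2-SVP and B3LYP-D3(BJ)/def2-TZVP this step's barrier moves by +4.3 kcal/mol: from 9.4 kcal/mol to 13.7 kcal/mol. The moves of 148 steps computed alike in its class have the median +3.6 kcal/mol; the middle eight tenths reach from +2.6 kcal/mol to +4.5 kcal/mol: this step lies inside that span. For a next step computed alike, put the B3LYP-D3(BJ)/def2-TZVP barrier at the B3LYP-D3(BJ)/def2-SVP barrier plus the class's median, allowance 1.0 kcal/mol: it held in eight of ten or more of these steps. By themselves this step's two barriers differ by 4.3 kcal/mol; once the median is added the distance is 0.7 kcal/mol (the sum: 13.0 kcal/mol): within the allowance. This step is one of the 148 steps counted.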